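In `c1c(ccnc1)C(c1c([c:3]cc(c1)CC)OC[CH:2]=[CH2:1])=O>>C(=O)(c1ccncc1)c1cc(c[c:3]2c1OC[CH:2][CH2:1]2)CC`, C3 is the radical carbon of the aromatic ring. Its neighbour in the ring carries the ether oxygen, and that oxygen-bearing carbon has the pyridyl ketone group on its other side. The ethyl group stands para to the ether oxygen. The oxygen ties the ring to an allyl group, whose methylene end is C1 and whose inner alkene carbon is C2. C1-C3 forms and C1-C2 becomes single; in the product C2 carries the radical. The drawing shows an attack of an aryl radical on an allyl group that closes a six-membered ring.

From the structures the forecaster reasoned that an aryl radical would be highly reactive and that turning a pi bond into a strong sigma bond would be strongly exothermic. It concluded that the transition state should be early, with a long forming bond and little distortion of the alkene. Attack at a terminal methylene was thought to be intrinsically favourable. The forecaster argued that the tether would add some cost, since the allyl group should have to twist and the radical orbital should reach C1 at a poor angle.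

How long is the forming bond at the transition state? The optimised structure shows C1-C3 of length 2.31 Å at the saddle. The forecast of 2.30 Å for C1-C3 turned out 0.01 Å too short. The alkene bond shows C1-C2 of length 1.34 Å at the saddle, against C1-C2 at 1.32 Å at the reactant end. Next come C1-C3 at 1.51 Å at the product end of the path and C1-C2 at 1.48 Å in the path's last minimum.

What remains is the height of the climb and the place where the step ends. A neural network potential named OrbMol v2 gave both geometries and energies. Gas-phase electronic energy is meant, measured from the reactant-side minimum. The calculation arrives at a barrier that comes to 7.4 kcal/mol. The blind forecast of 8.0 kcal/mol for the barrier came out 0.6 kcal/mol too high. For the whole step, the computed figure is a reaction energy that comes to -38.7 kcal/mol between the path's two minima. The path began from one initial conformer. The potential was trained to match ωB97M-V/def2-TZVPD.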